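Read the left side of `COC(=O)[C@@:8]12[C@H](C)[C@@H]([N+](=O)[O-])[C@@H:3]([CH:2]=[CH:1]1)[O:9][C:5]2=O>>COC(=O)[C:8]1=[CH:1][CH:2]=[CH:3][C@H]([N+](=O)[O-])[C@H]1C.O=[C:5]=[O:9]` for what sits on the reacting atoms. C8 is a quaternary carbon: it carries a methyl ester, the lactone carbonyl carbon C5, the alkene carbon C1 and a ring carbon bearing a methyl group. C3 carries one hydrogen, the lactone oxygen O9, the alkene carbon C2 and a ring carbon bearing a nitro group. The step drawn here, read from left to right, is a retro-Diels-Alder loss of carbon dioxide from the bicyclic adduct of a 2-pyrone and an alkene.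

C8 and C3 are the two bridgeheads of the reactant, and three bridges of two atoms each join them: the alkene carbons C1 and C2, the lactone unit of C5 and O9, and the saturated pair of carbons with the methyl and nitro groups. The lactone bridge is the part that leaves. C8-C5 breaks and C3-O9 breaks, which cuts that bridge free at both ends. O9-C5 rises to a double bond, and C5 departs with both its oxygens as carbon dioxide, `O=C=O`. In the remaining ring, C1-C2 drops to a single bond, while C8-C1 and C2-C3 each rise to a double bond. The new molecule, `COC(=O)[C:8]1=[CH:1][CH:2]=[CH:3][C@H]([N+](=O)[O-])[C@H]1C`, is a single six-membered carbon ring, a cyclohexadiene; C8 now bears the methyl ester on a double-bond carbon, and C3 now bears hydrogen and no oxygen.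

Both barriers are electronic energies in the gas phase, counted from the reactant at its lowest located minimum, on geometries from B3LYP-D3(BJ)/def2-SVP. Between B3LYP-D3(BJ)/def2-SVP and ωB97M-V/def2-TZVP this step's barrier moves by +7.6 kcal/mol: from 29.6 kcal/mol to 37.2 kcal/mol. The 244 steps of its class computed alike show +6.9 kcal/mol in the median for that change, eight of ten between +6.3 kcal/mol and +7.3 kcal/mol: this step lies over the upper end of that span. A next step of this class computed alike: its barrier at B3LYP-D3(BJ)/def2-SVP plus the class's median, give or take 0.6 kcal/mol, is what to expect at ωB97M-V/def2-TZVP: it held in eight of ten or more of these steps. Left as it stands, this step's 29.6 kcal/mol at B3LYP-D3(BJ)/def2-SVP lies 7.6 kcal/mol from its barrier at ωB97M-V/def2-TZVP; the sum with the median, 36.5 kcal/mol, is 0.7 kcal/mol off, outside the allowance. This step belongs to the 244 steps counted.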